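The reaction as drawn is `CO[C:5]([O:2][C@@H:3](c1ccncc1)[CH:4]=[CH2:9])=[CH2:1]>>CO[C:5](=[O:2])[CH2:1][CH2:9]/[CH:4]=[CH:3]/c1ccncc1`, and its reacting atoms run in a chain from the methylene end C1 through C5, O2, C3 and C4 to the methylene end C9. C5 carries a methoxy group as well as its double bond to C1 and its single bond to O2. C3 carries one hydrogen and a pyridine ring, joined through the ring carbon opposite the nitrogen, and it is bonded to C4, which has a double bond to the terminal C9. Reading across to the product, C1-C9 forms and O2-C3 breaks. C5-O2 rises to a double bond and C3-C4 rises to a double bond, while C1-C5 drops to a single bond and C4-C9 drops to a single bond. The product has an ester group at one end of a two-carbon link and the pyridine ring on the new double bond at the other. The step drawn here, read from left to right, is a Claisen-type [3,3]-sigmatropic rearrangement of an allyl vinyl or allyl aryl ether, sulfide or amine.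

The saddle point and the minima on both sides were optimised at B3LYP-D3(BJ)/def2-SVP, and every other level named below is a single point on those geometries. At the saddle point the reacting atoms form a ring of six atoms, lying roughly as in the chair form of cyclohexane. How high is the barrier at each level? What reaction energy does each level give? How far does each single point stand from the geometry's own level?

The level is B3LYP-D3(BJ)/def2-SVP in the gas phase, the energies are given in electronic energy and a barrier is counted from the reactant at its lowest located minimum, unless something else is named. The geometry's own level gives a 17.8 kcal/mol barrier above the reactant at its lowest located minimum, in electronic energy at B3LYP-D3(BJ)/def2-SVP in the gas phase. The first of the single points returns a 15.8 kcal/mol barrier above the reactant at its lowest located minimum, in electronic energy at B3LYP-D3(BJ)/def2-TZVP//B3LYP-D3(BJ)/def2-SVP in the gas phase. Keeping that basis set and changing the functional brings a 22.4 kcal/mol barrier above the reactant at its lowest located minimum, in electronic energy at ωB97X-D/def2-TZVP//B3LYP-D3(BJ)/def2-SVP in the gas phase. The last single point assigns a 23.6 kcal/mol barrier above the reactant at its lowest located minimum, in electronic energy at M06-2X/6-31G(d)//B3LYP-D3(BJ)/def2-SVP in the gas phase.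

Now the step as a whole, from one end to the other. The two minima carry a -39.5 kcal/mol reaction energy between the reactant and the product, each at its lowest located minimum, in electronic energy at B3LYP-D3(BJ)/def2-SVP in the gas phase. The first single point yields a -39.7 kcal/mol reaction energy between the reactant and the product, each at its lowest located minimum, in electronic energy at B3LYP-D3(BJ)/def2-TZVP//B3LYP-D3(BJ)/def2-SVP in the gas phase. The second brings a -40.7 kcal/mol reaction energy between the reactant and the product, each at its lowest located minimum, in electronic energy at ωB97X-D/def2-TZVP//B3LYP-D3(BJ)/def2-SVP in the gas phase. The third assigns a -38.9 kcal/mol reaction energy between the reactant and the product, each at its lowest located minimum, in electronic energy at M06-2X/6-31G(d)//B3LYP-D3(BJ)/def2-SVP in the gas phase.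

There remains the distance of each single-point barrier from the geometry's own level, taken in the same order. Going from B3LYP-D3(BJ)/def2-SVP to B3LYP-D3(BJ)/def2-TZVP//B3LYP-D3(BJ)/def2-SVP, in electronic energy in the gas phase, lowers the barrier, counted from the reactant at its lowest located minimum, by 2.0 kcal/mol. Next, going from B3LYP-D3(BJ)/def2-SVP to ωB97X-D/def2-TZVP//B3LYP-D3(BJ)/def2-SVP, in electronic energy in the gas phase, raises the barrier, counted from the reactant at its lowest located minimum, by 4.6 kcal/mol. Finally, going from B3LYP-D3(BJ)/def2-SVP to M06-2X/6-31G(d)//B3LYP-D3(BJ)/def2-SVP, in electronic energy in the gas phase, raises the barrier, counted from the reactant at its lowest located minimum, by 5.8 kcal/mol.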